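Here is the reaction as drawn: `C[O:8][C@@H:5](C)[O:1][CH:7](C)C>>C[CH:5]=[O:1].C[O:8][CH:7](C)C`. C7-O8 has to form, C7-O1 and C5-O8 have to break, and C5-O1 rises to a double bond. Reading the left side as a synthetic chemist, C5 carries a methyl group and two oxygens, O1 and O8. O1 is also bonded to C7, the central carbon of an isopropyl group, and O8 is also bonded to a methyl group. So the isopropyl group has to pass from O1 to O8, and C5 and O1 end up as the carbonyl of acetaldehyde, beside a methyl isopropyl ether.

All four bond changes belong to the same step, and at the saddle point the reacting atoms form a ring of four atoms. That saddle point and the minima on both sides were optimised at B3LYP-D3(BJ)/def2-SVP in the gas phase. Every other level here is a single point on those geometries: the atoms stay where the optimisation left them, and only the energy is worked out anew.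

How high is the barrier for this shift, and what does the whole change cost? The level is B3LYP-D3(BJ)/def2-SVP in the gas phase and the energies are given in electronic energy, unless something else is named; a barrier is counted from the minimum at the reactant end of the path. The calculation gives a 69.5 kcal/mol barrier in electronic energy above the minimum at the reactant end of the path at B3LYP-D3(BJ)/def2-SVP in the gas phase. For the whole change it has a 5.6 kcal/mol reaction energy in electronic energy between the minima at the two ends of the path at B3LYP-D3(BJ)/def2-SVP in the gas phase.

Before I quote a barrier for this step, I want to know how far that number differs from level to level, and the reaction energy with it. What does M06-2X/def2-TZVP give for the same structures? The single points come to a 77.5 kcal/mol barrier in electronic energy above the minimum at the reactant end of the path at M06-2X/def2-TZVP//B3LYP-D3(BJ)/def2-SVP in the gas phase. Set against B3LYP-D3(BJ)/def2-SVP, M06-2X/def2-TZVP//B3LYP-D3(BJ)/def2-SVP raises the barrier, counted from the minimum at the reactant end of the path, by 8.0 kcal/mol, both in electronic energy in the gas phase. The two ends of the path stand apart by an 8.7 kcal/mol reaction energy in electronic energy between the minima at the two ends of the path at M06-2X/def2-TZVP//B3LYP-D3(BJ)/def2-SVP in the gas phase.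

And ωB97M-V/def2-TZVP, on the same structures once more? Here the single points come to a 73.0 kcal/mol barrier in electronic energy above the minimum at the reactant end of the path at ωB97M-V/def2-TZVP//B3LYP-D3(BJ)/def2-SVP in the gas phase. Set against B3LYP-D3(BJ)/def2-SVP, ωB97M-V/def2-TZVP//B3LYP-D3(BJ)/def2-SVP raises the barrier, counted from the minimum at the reactant end of the path, by 3.5 kcal/mol, both in electronic energy in the gas phase. The two ends of the path stand apart by a 7.1 kcal/mol reaction energy in electronic energy between the minima at the two ends of the path at ωB97M-V/def2-TZVP//B3LYP-D3(BJ)/def2-SVP in the gas phase.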